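For the step `C1CC1[C:9]#[CH:4].C[B:5](C)[Cl:2]>>C[B:5](C)/[C:9](C1CC1)=[CH:4]\[Cl:2]`, what barrier and reaction energy does each level give on the same optimised structures, and how far does each barrier lie from the value at the level of the optimisation?

In `[CH:4]#[C:9]C1CC1` the terminal carbon C4 carries a single hydrogen, and its neighbour C9 carries the cyclopropyl ring of three carbon atoms. In `C[B:5](C)[Cl:2]` the boron atom B5 carries two methyl groups and the chlorine atom Cl2. On the right of the arrow, `C[B:5](C)/[C:9](=[CH:4]\[Cl:2])C1CC1` has B5 on C9 and Cl2 on C4, drawn on the same side of the double bond. So C9-B5 and C4-Cl2 form and B5-Cl2 breaks, while C9-C4 is drawn triple on the left and double on the right. The cyclopropyl ring and the two methyl groups keep their bonds as drawn. The step drawn here, read from left to right, is a haloboration of an alkyne, boron and the halogen adding to one side over four centres.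

The saddle point and the minima on both sides were optimised at B3LYP-D3(BJ)/def2-SVP in gas phase, and every other level here is a single point on those structures. Three things are open. How high is the barrier at the level of the optimisation? What is the reaction energy there? What does each further level give for the same two quantities?

To begin with, unless something else is named, an energy here is an electronic energy at B3LYP-D3(BJ)/def2-SVP in the gas phase and a barrier is counted from the separated molecules. The calculation gives a 17.0 kcal/mol barrier at B3LYP-D3(BJ)/def2-SVP in the gas phase, in electronic energy, above the separated molecules. For the two sides of the step it has a reaction energy of -11.9 kcal/mol at B3LYP-D3(BJ)/def2-SVP in the gas phase, in electronic energy, between the separate, relaxed molecules of the two sides.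

The next level to take is B3LYP/def2-SVP, which keeps the basis set of the optimisation. What do single points on the structures already found give there? The saddle point comes out with a 24.4 kcal/mol barrier at B3LYP/def2-SVP//B3LYP-D3(BJ)/def2-SVP in the gas phase, in electronic energy, above the separated molecules. The two sides of the step have a reaction energy of -4.7 kcal/mol at B3LYP/def2-SVP//B3LYP-D3(BJ)/def2-SVP in the gas phase, in electronic energy, between the separate, relaxed molecules of the two sides. In terms of the shift, from B3LYP-D3(BJ)/def2-SVP to B3LYP/def2-SVP//B3LYP-D3(BJ)/def2-SVP the barrier, counted from the separated molecules, rises by 7.4 kcal/mol; both barriers are in electronic energy in the gas phase.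

Now the basis set changes, and the level is B3LYP-D3(BJ)/def2-TZVP. What does the saddle point give with this basis set? Here the single points yield a 20.3 kcal/mol barrier at B3LYP-D3(BJ)/def2-TZVP//B3LYP-D3(BJ)/def2-SVP in the gas phase, in electronic energy, above the separated molecules. The two sides of the step come with a reaction energy of -8.8 kcal/mol at B3LYP-D3(BJ)/def2-TZVP//B3LYP-D3(BJ)/def2-SVP in the gas phase, in electronic energy, between the separate, relaxed molecules of the two sides. As for the shift, from B3LYP-D3(BJ)/def2-SVP to B3LYP-D3(BJ)/def2-TZVP//B3LYP-D3(BJ)/def2-SVP the barrier, counted from the separated molecules, rises by 3.3 kcal/mol; both barriers are in electronic energy in the gas phase.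

There remains one last level, whose name differs from that of the optimisation level in both parts. What do its single points give? The saddle point stands at a 21.1 kcal/mol barrier at M06-2X/6-311+G(d,p)//B3LYP-D3(BJ)/def2-SVP in the gas phase, in electronic energy, above the separated molecules. For the two sides of the step the calculation has a reaction energy of -7.4 kcal/mol at M06-2X/6-311+G(d,p)//B3LYP-D3(BJ)/def2-SVP in the gas phase, in electronic energy, between the separate, relaxed molecules of the two sides. The last shift completes the answer: from B3LYP-D3(BJ)/def2-SVP to M06-2X/6-311+G(d,p)//B3LYP-D3(BJ)/def2-SVP the barrier, counted from the separated molecules, rises by 4.1 kcal/mol; both barriers are in electronic energy in the gas phase.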